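What is the barrier of the step `C[SiH2:3][CH2:7][C@H:2](c1cccc(C(F)(F)F)c1)[F:9]>>C[SiH2:3][F:9].FC(F)(F)c1cccc([CH:2]=[CH2:7])c1`, and what becomes of that number when the kind of energy and the level of theory change?

On the left, Si3 carries a methyl group and two hydrogens and is bonded to the methylene carbon C7. Next to C7 stands C2, which bears F9, one hydrogen and an aryl ring with a trifluoromethyl group in the meta position. Si3-F9 forms, Si3-C7 and C2-F9 break, and C7-C2 rises to a double bond. As drawn, from left to right, this step is a four-centre beta-elimination of a 2-substituted ethylsilane.

The forecaster reasoned that the new silicon-fluorine bond would be worth considerably more than the lost carbon-fluorine bond. It judged that the new carbon-carbon pi bond would roughly compensate for the lost silicon-carbon bond. It thought that conjugation of the alkene with the ring would add a little stabilization. The fragmentation into two molecules was expected to give no extra help in electronic energy. The forecaster concluded that the reaction would be modestly downhill. For the barrier, the forecaster expected silicon to accept a fifth ligand readily. It reasoned that the fluorine could then start bonding to silicon at an early stage. It thought that the benzylic carbon could support partial positive charge. The electron-poor ring was expected to nudge the barrier slightly upward.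

The level is ωB97M-V/def2-TZVP//B3LYP-D3(BJ)/def2-SVP in the gas phase, the energies are given in electronic energy and a barrier is counted from the reactant at its lowest located minimum, unless something else is named. For this saddle point the calculation gives a 33.7 kcal/mol barrier above the reactant at its lowest located minimum, in electronic energy at ωB97M-V/def2-TZVP//B3LYP-D3(BJ)/def2-SVP in the gas phase. The blind forecast of 31.0 kcal/mol for the barrier in electronic energy above the reactant at its lowest located minimum at ωB97M-V/def2-TZVP//B3LYP-D3(BJ)/def2-SVP in the gas phase was 2.7 kcal/mol too low.

The first correction is zero-point energy, which leaves a 32.3 kcal/mol barrier above the reactant at its lowest located minimum, in electronic energy with zero-point energy at ωB97M-V/def2-TZVP//B3LYP-D3(BJ)/def2-SVP in the gas phase. The enthalpy of activation is the difference in enthalpy between the saddle point and the reactant, each counted as electronic energy plus zero-point energy, thermal energy and a pressure-volume term. Enthalpy then gives a 32.1 kcal/mol barrier above the reactant at its lowest located minimum, in enthalpy at ωB97M-V/def2-TZVP//B3LYP-D3(BJ)/def2-SVP in the gas phase. Free energy comes in next, as a 32.6 kcal/mol barrier above the reactant at its lowest located minimum, in free energy (harmonic, 1 atm) at ωB97M-V/def2-TZVP//B3LYP-D3(BJ)/def2-SVP in the gas phase. Treating the low modes after Grimme gives a 32.6 kcal/mol barrier above the reactant at its lowest located minimum, in free energy (low modes after Grimme, 1 atm) at ωB97M-V/def2-TZVP//B3LYP-D3(BJ)/def2-SVP in the gas phase. Changing the standard state as well gives a 32.6 kcal/mol barrier above the reactant at its lowest located minimum, in free energy (low modes after Grimme, 1 M) at ωB97M-V/def2-TZVP//B3LYP-D3(BJ)/def2-SVP in the gas phase.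

Next comes the level of theory. With the saddle point and the minima on both sides kept as optimised at B3LYP-D3(BJ)/def2-SVP, the barrier in electronic energy above the reactant at its lowest located minimum in the gas phase comes to 34.4 kcal/mol at B3LYP-D3(BJ)/def2-SVP, 32.3 kcal/mol at B3LYP/6-31G(d), 38.7 kcal/mol at M06-2X/6-31G(d), 39.0 kcal/mol at ωB97X-D/def2-SVP and 33.7 kcal/mol at ωB97M-V/def2-TZVP. Against the geometry's own level, going from B3LYP-D3(BJ)/def2-SVP to B3LYP/6-31G(d)//B3LYP-D3(BJ)/def2-SVP, in electronic energy in the gas phase, lowers the barrier, counted from the reactant at its lowest located minimum, by 2.1 kcal/mol. In the same comparison, going from B3LYP-D3(BJ)/def2-SVP to M06-2X/6-31G(d)//B3LYP-D3(BJ)/def2-SVP, in electronic energy in the gas phase, raises the barrier, counted from the reactant at its lowest located minimum, by 4.3 kcal/mol. The last of these shifts is this: going from B3LYP-D3(BJ)/def2-SVP to ωB97X-D/def2-SVP//B3LYP-D3(BJ)/def2-SVP, in electronic energy in the gas phase, raises the barrier, counted from the reactant at its lowest located minimum, by 4.6 kcal/mol.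

The path ends with a reaction energy that comes to -22.0 kcal/mol between the minima at the two ends of the path, in electronic energy at ωB97M-V/def2-TZVP//B3LYP-D3(BJ)/def2-SVP in the gas phase. The two minima also have a reaction energy that comes to -19.8 kcal/mol between the minima at the two ends of the path, in electronic energy at B3LYP-D3(BJ)/def2-SVP in the gas phase. Complete separation gives a reaction energy that comes to -16.1 kcal/mol between the separate, relaxed molecules of the two sides, in electronic energy at ωB97M-V/def2-TZVP//B3LYP-D3(BJ)/def2-SVP in the gas phase. The blind forecast of -9.0 kcal/mol for the reaction energy in electronic energy between the separate, relaxed molecules of the two sides at ωB97M-V/def2-TZVP//B3LYP-D3(BJ)/def2-SVP in the gas phase was 7.1 kcal/mol too high.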